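Question: how does the computed barrier for the ring closure of `[CH2:8]=[C:4](C)[C:7](=[CH2:6])O` to `CC1=C(O)CC1` differ from one level of theory to another when the geometries are kept?

One bond has to be made, and no bond has to be broken outright. C6-C8 forms between the two methylene ends of the chain. C7-C6 drops to a single bond, and C4-C8 drops to a single bond as well. C7-C4, the link in the middle, rises to a double bond. With labels the step is `C[C:4](=[CH2:8])[C:7](O)=[CH2:6]>>C[C:4]1=[C:7](O)[CH2:6][CH2:8]1`. C4 carries the methyl group and C7 the hydroxyl group, and both groups stay where they are. At the saddle point the reacting atoms C4, C7, C6 and C8 form a ring of four atoms. The saddle point and the minima on both sides of it were optimised at B3LYP-D3(BJ)/def2-SVP in the gas phase, and every other level enters as a single point on those structures.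

Two things are open. By how much does each other level shift the barrier? What is the reaction energy at each level?

A convention comes before any energy: unless something else is named, an energy here is an electronic energy at B3LYP-D3(BJ)/def2-SVP in the gas phase, and a barrier is counted from the minimum at the reactant end of the path.

The shifts are taken with the levels in this order: the same functional and basis set without the dispersion term, then the two levels with the triple-zeta basis set. As for the removal of the dispersion term, going from B3LYP-D3(BJ)/def2-SVP to B3LYP/def2-SVP//B3LYP-D3(BJ)/def2-SVP, in electronic energy in the gas phase, moves the barrier, counted from the minimum at the reactant end of the path, by 0.1 kcal/mol, which counts as about the same. Next, going from B3LYP-D3(BJ)/def2-SVP to M06-2X/def2-TZVP//B3LYP-D3(BJ)/def2-SVP, in electronic energy in the gas phase, raises the barrier, counted from the minimum at the reactant end of the path, by 2.1 kcal/mol. Finally, going from B3LYP-D3(BJ)/def2-SVP to ωB97M-V/def2-TZVP//B3LYP-D3(BJ)/def2-SVP, in electronic energy in the gas phase, moves the barrier, counted from the minimum at the reactant end of the path, by 1.0 kcal/mol, which counts as about the same.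

Now the barriers themselves, in that order. The geometry's own level yields a 42.4 kcal/mol barrier in electronic energy above the minimum at the reactant end of the path at B3LYP-D3(BJ)/def2-SVP in the gas phase. The single points then return a 42.3 kcal/mol barrier in electronic energy above the minimum at the reactant end of the path at B3LYP/def2-SVP//B3LYP-D3(BJ)/def2-SVP in the gas phase. Next comes a 44.4 kcal/mol barrier in electronic energy above the minimum at the reactant end of the path at M06-2X/def2-TZVP//B3LYP-D3(BJ)/def2-SVP in the gas phase. The remaining entry is a 43.3 kcal/mol barrier in electronic energy above the minimum at the reactant end of the path at ωB97M-V/def2-TZVP//B3LYP-D3(BJ)/def2-SVP in the gas phase.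

The reaction energies answer the second question. For the closure the calculation finds a reaction energy of 6.3 kcal/mol in electronic energy between the minima at the two ends of the path at B3LYP-D3(BJ)/def2-SVP in the gas phase. Then comes a reaction energy of 5.5 kcal/mol in electronic energy between the minima at the two ends of the path at B3LYP/def2-SVP//B3LYP-D3(BJ)/def2-SVP in the gas phase. The third value is a reaction energy of 6.1 kcal/mol in electronic energy between the minima at the two ends of the path at M06-2X/def2-TZVP//B3LYP-D3(BJ)/def2-SVP in the gas phase. The series closes with a reaction energy of 5.2 kcal/mol in electronic energy between the minima at the two ends of the path at ωB97M-V/def2-TZVP//B3LYP-D3(BJ)/def2-SVP in the gas phase.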